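Here is the reaction as drawn, and I want you to start with the groups on and next to the reacting atoms: `O=[C:7]1[CH:1]=[C:5](C(F)(F)F)[C@@H:4]1c1ccoc1>>O=[C:7]=[CH:1]/[C:5](C(F)(F)F)=[CH:4]\c1ccoc1`. The step drawn here, read from left to right, is an electrocyclic ring opening of a cyclobutenone to a vinylketene.

What sits on the ring of the reactant, `O=[C:7]1[CH:1]=[C:5](C(F)(F)F)[C@@H:4]1c1ccoc1`? Walk round its four ring atoms. C7 carries the carbonyl oxygen and has no other substituent. C1 carries one hydrogen. C5 carries the trifluoromethyl group. C4 carries one hydrogen and a furan ring, attached through a furan carbon that has no bond to the furan oxygen. C4 is also the one stereocentre drawn in the reactant.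

How are these atoms linked? C7 is bonded to C1 and to C4, C1 is double-bonded to C5, and C5 is bonded to C4, which closes the four-membered ring. The trifluoromethyl group therefore stands on an alkene carbon of the ring, and the furan ring stands on the neighbouring saturated ring carbon.

What changes? C7-C4 breaks, and that is the one bond lost. C7-C1 rises to a double bond. C5-C4 rises to a double bond. C1-C5 drops to a single bond. No bond forms between atoms that were unconnected in the reactant, and each substituent stays on the atom that carried it.

What is new in the product, `O=[C:7]=[CH:1]/[C:5](=[CH:4]\c1ccoc1)C(F)(F)F`? The four-membered ring is gone and the chain is open. At one end stands the ketene, where C7 holds double bonds to oxygen and to C1. The new alkene C5-C4 bears the trifluoromethyl group at C5, and the hydrogen and furan ring at C4.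

Counted from the minimum at the reactant end of the path; in this class one molecule passes through the saddle point; all at B3LYP-D3(BJ)/def2-SVP in the gas phase, the geometries and harmonic frequencies too. Vibrations keep half a quantum each even at absolute zero: the zero-point energy; its change on the way to the saddle point goes into the barrier. 25.7 kcal/mol in electronic energy, 24.0 kcal/mol with zero-point energy: a correction of -1.7 kcal/mol. Four in five of 96 counted reactions of the class show a correction from -1.8 kcal/mol to -1.4 kcal/mol, median -1.6 kcal/mol. What to try on a further reaction of the class: take off 1.6 kcal/mol, allow a margin of 0.2 kcal/mol; at least four cases in five stayed inside that. What the median correction gives here, 24.1 kcal/mol, misses the computed 24.0 kcal/mol by 0.1 kcal/mol: inside the margin.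

How often such an estimate holds was counted on some computed cases of the class; for further cases it may hold less often.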